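The forecaster was given the structures and the bonds that change, and it saw no number of the calculation. What lay before it was this: `c1c([cH:6][cH:5][c:4](c1C#N)OCC(C)C)-c1n(cc(n1)-c1ccncc1)O.[C:1](F)(F)F>>F[C:1](F)(F)[C@@H:5]1[C:4](=C(C#N)C=C(c2n(O)cc(n2)-c2ccncc2)[CH:6]1)OCC(C)C`. As drawn, the step is an attack of a small carbon radical on a carbon of a six-membered aromatic ring.

Read the drawing with care. C1 is the carbon of the trifluoromethyl radical. C5 is a ring carbon with one hydrogen, bonded to C6 and to C4, which carries the isobutoxy oxygen. The bond that forms is C5-C1. In the product C5 carries the trifluoromethyl group and one hydrogen, and C4-C5 and C5-C6 are drawn as single bonds. What the drawing cannot tell is how high the barrier stands, or how far apart C5 and C1 are at the saddle point.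

The forecaster reasoned that the radical would be highly reactive and strongly electron-seeking. It expected the addition to give off a clear amount of energy and to face very little electronic barrier. It thought the isobutoxy group would feed electron density to the attacked carbon and help carry the unpaired electron in the product. It thought the cyano group would offset this only slightly. The forecaster judged that the free energy barrier would come mainly from the entropy lost when two molecules combine. The forecaster concluded that so reactive a radical should meet the ring at an early transition state, with the forming bond long.

Two things now have to be known: the height of the barrier and the length of the forming bond. What kind of energy is meant when a height is named?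

Gas-phase free energy (low modes treated after Grimme, at 298 K and 1 atm) is meant, counted from the separated molecules. The source of both geometries and energies is OrbMol v2, which is a neural network potential.

So how high is the step? The calculation yields a 15.4 kcal/mol barrier. The blind forecast of 10.0 kcal/mol for the barrier lay 5.4 kcal/mol too low. The barrier rests on a single starting conformer.

Is the step a gain or a cost overall? It carries a -7.1 kcal/mol reaction energy, between the separate, relaxed molecules of the two sides.

Next comes the ring. How far do the two ring bonds at C5 change? The computation shows a C5-C6 distance of 1.38 Å at the reactant end and C4-C5 at 1.39 Å at the reactant end. Then come C5-C6 at 1.41 Å at the saddle point and C4-C5 at 1.42 Å in the transition state. Then come C5-C6 at 1.50 Å at the end of the path and C4-C5 at 1.50 Å at the product end.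

One question remains: where does the new bond stand? The optimised structures show C5-C1 measuring 1.54 Å in the path's last minimum and C5-C1 at 2.18 Å at the saddle point. The forecast of 2.32 Å for C5-C1 lay 0.14 Å too long. The potential approximates ωB97M-V in def2-TZVPD. A correction fitted to DFT on related steps raised the energy of the separated reactants by four tenths of a kcal/mol.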